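`C1C[CH:4]([C:6](=[O:2])[N-:9][Br:3])C1`

Let me read the drawing. The reactant holds a four-membered carbon ring. One ring carbon, C4, carries a carbonyl carbon, C6. C6 bears O2 and N9. N9 carries the negative charge and Br3. Here is the step: `C1C[CH:4]([C:6](=[O:2])[N-:9][Br:3])C1>>C1C[CH:4]([N:9]=[C:6]=[O:2])C1.[Br-:3]`. As drawn, from left to right, this step is a Hofmann rearrangement of an N-haloamide anion to an isocyanate and a halide ion.

Now I fix the bonds. C4-N9 forms. C4-C6 breaks. N9-Br3 breaks, and Br3 leaves as bromide. C6-N9 rises to a double bond.

What height should I look for? I take the forecaster's reasoning from the structures alone. The forecaster pictured one concerted shift with bromide leaving. The forecaster reasoned that a secondary carbon should migrate readily, because it could support some positive character while bridging. It reasoned that the nitrogen anion should push electrons toward bromide. Such a push should ease the barrier.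

Then the end point. The reaction energy should be negative. The forecaster reasoned that a weak nitrogen-bromine bond is traded for a strong carbon-nitrogen double bond. It also expected the polar continuum to stabilize the large, polarizable bromide. The charge spread over oxygen and nitrogen in the anion should temper that gain.

Now I need energies. What follows is electronic energy at ωB97M-V/def2-TZVP on geometries from B3LYP-D3(BJ)/ma-def2-SVP (with p functions on hydrogen) in a conductor-like polarizable continuum model of water wherever nothing else is named, with each barrier counted from the reactant at its lowest located minimum; the geometries were optimised in that medium too.

I go to the saddle point. The calculation finds a barrier of 17.4 kcal/mol in electronic energy above the reactant at its lowest located minimum at ωB97M-V/def2-TZVP//B3LYP-D3(BJ)/ma-def2-SVP (with p functions on hydrogen) in a conductor-like polarizable continuum model of water. The blind forecast of 18.0 kcal/mol for the barrier in electronic energy above the reactant at its lowest located minimum at ωB97M-V/def2-TZVP//B3LYP-D3(BJ)/ma-def2-SVP (with p functions on hydrogen) in a conductor-like polarizable continuum model of water came out 0.6 kcal/mol too high, which counts as a hit.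

Next I leave the bare electronic energy. Zero-point energy is the first correction. Going from electronic energy to electronic energy with zero-point energy at B3LYP-D3(BJ)/ma-def2-SVP (with p functions on hydrogen) in a conductor-like polarizable continuum model of water lowers the barrier, counted from the reactant at its lowest located minimum, by 1.5 kcal/mol. The step carries a barrier of 15.9 kcal/mol in electronic energy with zero-point energy above the reactant at its lowest located minimum at ωB97M-V/def2-TZVP//B3LYP-D3(BJ)/ma-def2-SVP (with p functions on hydrogen) in a conductor-like polarizable continuum model of water.

Heat comes in next. Going from electronic energy to enthalpy at B3LYP-D3(BJ)/ma-def2-SVP (with p functions on hydrogen) in a conductor-like polarizable continuum model of water lowers the barrier, counted from the reactant at its lowest located minimum, by 1.3 kcal/mol. The saddle point stands at a barrier of 16.1 kcal/mol in enthalpy above the reactant at its lowest located minimum at ωB97M-V/def2-TZVP//B3LYP-D3(BJ)/ma-def2-SVP (with p functions on hydrogen) in a conductor-like polarizable continuum model of water. This activation term is the heat taken up at constant pressure on going from the reactant to the saddle point.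

Free energy comes after that. Going from electronic energy to free energy (harmonic, 1 atm) at B3LYP-D3(BJ)/ma-def2-SVP (with p functions on hydrogen) in a conductor-like polarizable continuum model of water lowers the barrier, counted from the reactant at its lowest located minimum, by 2.0 kcal/mol. I write down a barrier of 15.4 kcal/mol in free energy (harmonic, 1 atm) above the reactant at its lowest located minimum at ωB97M-V/def2-TZVP//B3LYP-D3(BJ)/ma-def2-SVP (with p functions on hydrogen) in a conductor-like polarizable continuum model of water.

Next come the low modes. Their treatment yields a barrier of 15.4 kcal/mol in free energy (low modes after Grimme, 1 atm) above the reactant at its lowest located minimum at ωB97M-V/def2-TZVP//B3LYP-D3(BJ)/ma-def2-SVP (with p functions on hydrogen) in a conductor-like polarizable continuum model of water.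

Then the standard state. The harmonic treatment gives a barrier of 15.4 kcal/mol in free energy (harmonic, 1 M) above the reactant at its lowest located minimum at ωB97M-V/def2-TZVP//B3LYP-D3(BJ)/ma-def2-SVP (with p functions on hydrogen) in a conductor-like polarizable continuum model of water, and the low-mode treatment gives a barrier of 15.4 kcal/mol in free energy (low modes after Grimme, 1 M) above the reactant at its lowest located minimum at ωB97M-V/def2-TZVP//B3LYP-D3(BJ)/ma-def2-SVP (with p functions on hydrogen) in a conductor-like polarizable continuum model of water.

Where does the step lead? I take the two ends of the path. The path ends with a reaction energy in electronic energy between the minima at the two ends of the path at B3LYP-D3(BJ)/ma-def2-SVP (with p functions on hydrogen) in a conductor-like polarizable continuum model of water that comes to -44.1 kcal/mol. The same path shows a reaction energy in electronic energy between the minima at the two ends of the path at ωB97M-V/def2-TZVP//B3LYP-D3(BJ)/ma-def2-SVP (with p functions on hydrogen) in a conductor-like polarizable continuum model of water that comes to -41.3 kcal/mol. The separated species show a reaction energy in electronic energy between the separate, relaxed molecules of the two sides at ωB97M-V/def2-TZVP//B3LYP-D3(BJ)/ma-def2-SVP (with p functions on hydrogen) in a conductor-like polarizable continuum model of water that comes to -39.5 kcal/mol. The blind forecast of -35.0 kcal/mol for the reaction energy in electronic energy between the separate, relaxed molecules of the two sides at ωB97M-V/def2-TZVP//B3LYP-D3(BJ)/ma-def2-SVP (with p functions on hydrogen) in a conductor-like polarizable continuum model of water came out 4.5 kcal/mol too high.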